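`Cl[C:1]#[N+:6][O-:2].CC(=O)O[CH:5]=[C:8](C)C`

Five atoms make up the ring in which everything happens: C1, N6 and O2 from `Cl[C:1]#[N+:6][O-:2]`, and C5 and C8 from `CC(=O)O[CH:5]=[C:8](C)C`. In the first molecule C1 carries a chlorine atom and is drawn with a triple bond to N6, which bears a formal positive charge; O2, with a formal negative charge, sits at the other end of this chain of three atoms. In the second molecule C5 carries the acetoxy group and one hydrogen atom, while C8 carries two methyl groups, and the two carbon atoms are drawn with a double bond between them.

What must change to reach `CC(=O)O[C@H:5]1[O:2][N:6]=[C:1](Cl)[C:8]1(C)C`? C1-C8 forms and O2-C5 forms, and these two new bonds close the ring. C1-N6 drops to a double bond. C8-C5 drops to a single bond. The product is a ring of five members in which C8 is a quaternary carbon and C5 stands between two oxygen atoms, O2 of the ring and the oxygen of the acetoxy group.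

The drawings leave several things open. Where do the four atoms of the two new bonds stand at the reactant end of the path? How high is the barrier? Do the two new bonds change together or one after the other? And what do the new bonds look like at the product end?

Two conventions come before any value. On the energies, the level is B3LYP-D3(BJ)/def2-SVP in the gas phase and the energies are given in electronic energy, unless something else is named; a barrier is counted from the complex of the two partners. On the bonds, by bond order is meant the Wiberg bond order in the IAO basis, by charge the IAO charge.

Now the reactant end. The things to look at there are the two gaps across which the ring has to close, one between the chlorine-bearing carbon and the dimethyl-substituted carbon, the other between the oxide oxygen and the acetoxy-bearing carbon. In the calculation, at 2% of the stretch of the path in which the bonds change the electronic energy at B3LYP-D3(BJ)/def2-SVP in the gas phase is 9.3 kcal/mol above the complex of the two partners, with C1-C8 at 2.59 Å (bond order 0.06), O2-C5 at 2.64 Å (0.05).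

How high does the energy go from the complex? The top of the computed path amounts to a 12.8 kcal/mol barrier in electronic energy above the complex of the two partners at B3LYP-D3(BJ)/def2-SVP in the gas phase. A single-point energy on the same geometries yields a 16.3 kcal/mol barrier in electronic energy above the complex of the two partners at ωB97M-V/def2-TZVP//B3LYP-D3(BJ)/def2-SVP in the gas phase.

Where on the way does that top lie? According to the computed path, the transition state lies at 23% of the stretch of the path in which the bonds change.

Next comes the question of sequence. One new bond joins two carbon atoms and the other joins an oxygen atom to a carbon atom, so the two ends of the ring closure are different in kind, and the drawings alone give no order. As for the sequence, along the path O2-C5 lags behind C1-C8.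

What remains is the product end. The same two distances are the ones to watch there, now as bonds of the closed ring, along with the energy relative to the complex. The optimised path shows that at 97% of the stretch of the path in which the bonds change the electronic energy at B3LYP-D3(BJ)/def2-SVP in the gas phase is 38.8 kcal/mol below the complex of the two partners, with C1-C8 at 1.56 Å (bond order 0.94), O2-C5 at 1.60 Å (0.83).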